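Bonds to be made and broken, read off by atom label from the drawn reaction: `F[C:1]1=[CH:10][C@@H:8]2[CH:3]=[CH:4][C@H:5]1[CH2:9][CH2:6]2>>F[c:1]1[cH:10][cH:8][cH:3][cH:4][cH:5]1.[CH2:9]=[CH2:6]`. As drawn, from left to right, this step is a retro-Diels-Alder loss of an alkene from a bicyclooctadiene to an arene. Reactant first: C8 and C5 are the bridgeheads, each carrying one hydrogen, and three bridges join them. One bridge is C10-C1, drawn double, with C10 on C8 and C1 on C5; the fluorine sits on C1, and C10 carries a hydrogen. The second bridge is C3-C4, also drawn double, with C3 on C8 and C4 on C5. The third is the pair of methylene carbons, C6 on C8 and C9 on C5. C8-C6 and C5-C9 break, and no new bond joins atoms that were apart. C9-C6 rises to a double bond, giving ethene. C8-C10, C8-C3, C1-C5 and C5-C4 gain double-bond character in fluorobenzene, where C10-C1 and C4-C3 end up as ring bonds of the arene. The level is B3LYP-D3(BJ)/def2-SVP throughout, and the kind of energy is electronic; the zero of every barrier is the reactant at its lowest located minimum; no structure was relaxed in a solvent model: each such model acts on the gas-phase geometries as they are. From the gas phase to a conductor-like polarizable continuum model of acetonitrile this step's barrier goes from 29.0 kcal/mol to 28.6 kcal/mol, and the shift is -0.4 kcal/mol. Among the steps counted for the class, 158 in all, the shifts centre on a median of -0.7 kcal/mol, with eight of ten inside -1.2 kcal/mol to -0.1 kcal/mol; this step belongs to those counted and lies within that span. With a further step of the class in view, the class's rule gives that step's barrier in the conductor-like model of acetonitrile as the one in the gas phase less 0.7 kcal/mol; the margin that goes with the estimate is 0.6 kcal/mol, the span's greatest distance from the median; the margin is on the shift alone, not on how true the continuum model is; more than half of the median shift is margin here (0.6 kcal/mol of 0.7 kcal/mol): the direction carries to a further step, the size much less so. Taking this step as the case, 29.0 kcal/mol less 0.7 kcal/mol is 28.3 kcal/mol; computed in the conductor-like model of acetonitrile, the barrier is 28.6 kcal/mol, and that leaves 0.3 kcal/mol, inside the margin; the barrier in the gas phase, left as it is, lies 0.4 kcal/mol from the value computed in the conductor-like model of acetonitrile.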